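One bond has to break and none has to form in `C[C:6]1(C)[O:2][CH:1]=[C:8]1Br>>C[C:6](C)=[C:8](Br)[CH:1]=[O:2]`: O2-C6 is lost. The reactant `C[C:6]1(C)[O:2][CH:1]=[C:8]1Br` holds a four-membered ring made of one oxygen and three carbons. In that ring C1 carries a hydrogen, C8 carries the bromine and C6 carries two methyl groups; O2 is joined to C1 and C6, and C1 and C8 share the drawn double bond. The product `C[C:6](C)=[C:8](Br)[CH:1]=[O:2]` has no ring. Its chain runs from C6 through C8 and C1 to O2, with O2 bound to C1 alone and the bromine still on C8. The connections C8-C6, C1-C8 and O2-C1 are drawn on both sides, so the skeleton keeps every link apart from the one that is lost. As drawn, C1-C8 drops to a single bond, O2-C1 rises to a double bond and C8-C6 rises to a double bond. The step drawn here, read from left to right, is a four-electron ring opening of a 2H-oxete.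

The drawn structures name the bonds that change; the position of the transition state and the height of the barrier remain open. Along the path, unless something else is named, an energy here is an electronic energy at B3LYP-D3(BJ)/def2-SVP in the gas phase and a barrier is counted from the minimum at the reactant end of the path. Throughout, bond orders are Wiberg bond orders in the IAO basis. Along the path the bonds change in one stage.

The bond to look at on the climb is O2-C6, which joins the ring oxygen to the carbon with the two methyl groups. For this pair of atoms, once 50% of the stretch of the path in which the bonds change lies behind, the electronic energy at B3LYP-D3(BJ)/def2-SVP in the gas phase has come to 23.8 kcal/mol above the minimum at the reactant end of the path; O2-C6 measures 2.03 Å (bond order 0.48). At what point has O2-C6 gone through half of its change? O2-C6 reaches half of its change at 51% of the stretch of the path in which the bonds change. Where does the transition state lie? The transition state lies at 55% of that stretch. How far has the bond change come there? Judged by how far the bond change has come at the transition state, 56% (under 40% early, over 60% late), the transition state is central; the per cent of the stretch says where it lies on the way, which is another measure. How high does the saddle point stand above the reactant? The climb comes out as a barrier of 24.1 kcal/mol at B3LYP-D3(BJ)/def2-SVP in the gas phase, in electronic energy, above the minimum at the reactant end of the path. Beside it stands a barrier of 28.0 kcal/mol at ωB97M-V/def2-TZVP//B3LYP-D3(BJ)/def2-SVP in the gas phase, in electronic energy, above the minimum at the reactant end of the path.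

Beyond the saddle point the pair to look at is still O2 and C6. There, once 98% of the stretch of the path in which the bonds change lies behind, the electronic energy at B3LYP-D3(BJ)/def2-SVP in the gas phase has come to 14.3 kcal/mol above the minimum at the reactant end of the path; O2-C6 measures 2.42 Å (bond order 0.12). From the point at 98% of that stretch the energy has 40.4 kcal/mol yet to fall to the minimum at the product end of the path. Overall the calculation finds a reaction energy of -26.1 kcal/mol at B3LYP-D3(BJ)/def2-SVP in the gas phase, in electronic energy, between the minima at the two ends of the path.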